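Question: what barrier and what lengths of the changing bonds belong to this step? The drawn structures are `O=S(=O)(c1ccc(OC(F)(F)F)cc1)N1CC[C@@H]([OH:9])[C@@H](O)C1.CC(C)[C:5](=O)[n+:1]1ccc(N2CCCC2)cc1.CC(=O)[O-:7]>>CC(C)[C:5](=O)[O:9][C@@H]1CCN(S(=O)(=O)c2ccc(OC(F)(F)F)cc2)C[C@@H]1O.CC(=O)[OH:7].c1c[n:1]ccc1N1CCCC1`. In kind, the step is an acyl transfer from an acyl pyridinium ion to an alcohol, with a carboxylate taking the proton.

The substrate is a six-membered ring with a sulfonyl group on its ring nitrogen and hydroxyl groups on two neighbouring ring carbons. The sulfonyl group also bears a benzene ring with a trifluoromethoxy group at the para position. One of the hydroxyl groups holds O9 and H9. In the isobutyryl pyrrolidinopyridinium, the carbonyl carbon C5 is bonded to the positively charged ring nitrogen N1, and a pyrrolidine ring stands para to N1. The acetate carries its negative charge on O7. O9-C5 forms as the ester bond and H9-O7 forms as the hydroxyl bond of acetic acid, while C5-N1 breaks and O9-H9 breaks.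

The forecaster had the drawings, the changing bonds, the method and the questions, and no number. The forecaster reasoned that charge pairing would stabilise the reactants in the gas phase and that the charges would have to remain paired through the step. It thought the pyrrolidino donor would make the acyl pyridinium less reactive than a simple pyridinium. It thought the branched isopropyl group and the secondary carbinol would add hindrance at the site of attack. It assumed the sulfonyl group would help proton removal a little by acidifying the hydroxyl group. It expected a barrier set by the cost of pyramidalising C5 and reorganising the ion pair. The forecaster reasoned that the proton should be advanced towards acetate at the saddle point because attack would need an alkoxide-like oxygen and acetate should be a strong base in the gas phase. It expected H9-O7 to be only slightly longer than a normal hydroxyl bond. The forecaster judged that the pyridine should be an excellent leaving group from a tetrahedral centre. It expected C5-N1 to be substantially stretched relative to the reactant.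

Behind both energies and geometries stands OrbMol v2 (a neural network potential). The potential was built to copy ωB97M-V/def2-TZVPD. A small network taught on like steps at the potential's target DFT level adjusted the electronic energies and left the geometries unchanged. Gas-phase electronic energy is meant, counted from the minimum on the reactant side; at the reactant end the molecules form one complex.

For the height of the step, the calculation yields an activation barrier of 14.1 kcal/mol. The blind guess of 11.0 kcal/mol for the barrier turned out 3.1 kcal/mol too low. The step as a whole has a reaction energy of -21.0 kcal/mol from the first minimum to the last, the products staying together as one complex. The barrier starts from a single arrangement and conformer of the partners, and a lower one may exist.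

Now the geometry. Bond orders are Wiberg's, by GFN2-xTB. The bonds that break appear as C5-N1 measuring 1.46 Å at the start of the path and O9-H9 measuring 0.99 Å at the path's start. The new bonds appear as O9-C5 measuring 1.34 Å in the path's last minimum and H9-O7 measuring 0.99 Å at the product end of the path.

The attack on C5 and the loss of the proton from O9 appear as O9-C5 measuring 1.92 Å in the transition structure and O9-H9 measuring 1.11 Å at the saddle. Computed bonding gives O9-C5 with a bond order of 0.31 and O9-H9 with a bond order of 0.52.

The new partner of the proton comes next, with H9-O7 of length 1.32 Å at the transition state. The forecast of 1.12 Å for H9-O7 lay 0.20 Å too short. Its computed bonding is H9-O7 with a bond order of 0.31.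

The remaining question is the bond from the acyl carbon to the ring nitrogen. Its computed bonding is C5-N1 with a bond order of 0.79. The optimised structure shows C5-N1 of length 1.55 Å at the saddle point. The guess of 1.85 Å for C5-N1 was 0.30 Å too long. Electronic energies contain no zero-point energy, while a hydrogen moves in this step. Not drawn is a hydrogen bond at the end, from a hydroxyl hydrogen that stays on its atom to N1. The drawing leaves out a hydrogen bond from the former H9 to a hydroxyl oxygen (three bonds from O9), present at the end. The drawing leaves out a hydrogen bond from a hydroxyl hydrogen of the substrate that stays on its atom to O7, present at the start and at the transition state. The path ends with the pyridine off the carbon, and a shallow adduct in between cannot be ruled out at the reference level.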